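`[CH2:4]=[CH:6][CH:5]=[CH2:9].FC[CH:2]=[O:1]`

Look at C9, the one atom where these two reactions differ. In the hydrogen member the diene is `[CH2:4]=[CH:6][CH:5]=[CH2:9]`, and C9 is a plain methylene end with two hydrogens. In the trifluoromethyl member the diene is `[CH2:4]=[CH:6]/[CH:5]=[CH:9]/C(F)(F)F`, and a trifluoromethyl group stands on C9 in place of one of those hydrogens. The partner in both is the aldehyde `O=CCF`.

Now you need to see what happens to those atoms, so here is the substituted case as drawn: `FC(F)(F)/[CH:9]=[CH:5]/[CH:6]=[CH2:4].FC[CH:2]=[O:1]>>FC[C@@H:2]1[CH2:4][CH:6]=[CH:5][C@H:9](C(F)(F)F)[O:1]1`. Two bonds form, C4-C2 and C9-O1. C6-C5 rises to a double bond, while C4-C6, C5-C9 and C2-O1 each drop to a single bond. The product, `FC[C@@H]1CC=C[C@H](C(F)(F)F)O1`, has a six-membered ring.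

Where does the change sit relative to all this? Directly on a reacting atom: C9 gains a bond to O1. C4, which gains the bond to C2, stands at the opposite end of the diene.

That leaves you with three questions. What does the group on C9 do to the barrier? Does it alter the new bond at C9, or the new bond at the far end? And where does each reaction end?

Take the barrier. For the energies, the level is ωB97M-V/def2-TZVP//B3LYP-D3(BJ)/def2-SVP in the gas phase, the energies are given in electronic energy and a barrier is counted from the separated molecules, unless something else is named. The calculation tells you that from the hydrogen member to the trifluoromethyl member the barrier in electronic energy above the separated molecules at ωB97M-V/def2-TZVP//B3LYP-D3(BJ)/def2-SVP in the gas phase goes up by 1.8 kcal/mol, from 22.3 kcal/mol to 24.1 kcal/mol.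

Next, look at each member's transition state. In each one the reacting atoms form a ring of six atoms, endo. Before you compare the bonds, one definition: by bond order is meant the Wiberg bond order in the IAO basis, at B3LYP-D3(BJ)/def2-SVP. Begin with C9-O1, the bond on the substituted atom. The next bond to ask about is C4-C2. How long is each one at the saddle point, and how far has each come?

The two members are about the same in the C4-C2 distance, the C9-O1 distance, the share of its change in bond order that C4-C2 has made and the share of its change in bond order that C9-O1 has made, all at the transition state.

Where does the saddle point lie along the path? The transition state is central in both members.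

Now go to the far end of the path, the two products. The reaction energy in electronic energy between the separate, relaxed molecules of the two sides at ωB97M-V/def2-TZVP//B3LYP-D3(BJ)/def2-SVP in the gas phase for the trifluoromethyl member, -28.2 kcal/mol, is higher than that for the hydrogen member, -29.8 kcal/mol.

One last check for you: how do the two barriers look at the level of the geometries? The barrier in electronic energy above the separated molecules at B3LYP-D3(BJ)/def2-SVP in the gas phase for the trifluoromethyl member, 17.9 kcal/mol, is higher than that for the hydrogen member, 16.4 kcal/mol.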